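The forecaster thought first of the separated charges on the left of the arrow. The step as drawn is `C[C@H](CCc1ccc(Cl)c(Cl)c1)[N@@H+:10](Cc1ccc(C(F)(F)F)cc1)[C@:2](Oc1ccccc1)(OC(C)(C)C)[O-:6].[nH:11]1[c:1](=[O:5])cccc1>>Clc1c(cc(CC[C@H]([N:10]([C@:2](OC(C)(C)C)([OH:6])Oc2ccccc2)Cc2ccc(cc2)C(F)(F)F)C)cc1)Cl.[n:11]1[c:1](cccc1)[OH:5]`. In kind, the step is a proton relay by way of 2-pyridone which converts a zwitterionic tetrahedral adduct into the neutral one.

On the left, N10 carries a formal positive charge and the proton H10, and O6 on C2 carries a formal negative charge. C2 also bears a phenoxy group and a tert-butoxy group. In the pyridone, N11 bears H11 and C1 bears O5. The drawing gives the bonds that must change: O6-H11 and H10-O5 form, while N10-H10 and N11-H11 break.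

The forecaster reasoned that removing those charges in the gas phase should put the saddle point early. It expected the partners to be tightly bound at the left of the arrow, and it expected thermal corrections to shrink the barrier further. Those corrections should include the loss of zero-point energy in the two stretches. The forecaster argued that the alkoxide should be the strongest base present. It expected the alkoxide to pull H11 first, and it expected O5 to become basic enough to draw H10 from N10. The forecaster concluded that H11 should stand closer to O6 than to N11 at the saddle. The forecaster assumed only a moderate stretch of N10-H10, since an early saddle point should be offset by the need for the second proton to begin moving.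

What has to be known before a number can be weighed? Where it comes from. The energies and structures were computed with the neural network potential OrbMol v2. As for the energies, barriers count from the starting minimum, as gas-phase free energy (Grimme's treatment of low modes, 1 atm and 298 K); at the reactant end the molecules lie together as one complex.

What separates the two sides of the arrow? This step has a reaction energy that comes to 2.4 kcal/mol between the two end minima, where the products lie together as one complex. And how high is the saddle point? The calculation gives a barrier of 5.2 kcal/mol. The blind guess of 3.0 kcal/mol for the barrier was 2.2 kcal/mol too low. The barrier starts from a single arrangement and conformer of the partners, and a lower one is not ruled out.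

Next, how much of each bond is present at the transition state? For the answer, GFN2-xTB yielded the Wiberg bond orders. Around C2 and C1, the transition state has a C2-O6 bond order of 1.07 at the saddle and an N10-C2 bond order of 0.85, and the pyridone side has an O5-C1 bond order of 1.30.

Now take H11. Its two bonds at the saddle point show an O6-H11 bond order of 0.69 and an N11-H11 bond order of 0.16. What distances go with those values? The reactant has an N11-H11 separation of 1.05 Å at the reactant end. The computed saddle point has an N11-H11 separation of 1.58 Å at the transition state and O6-H11 measuring 1.04 Å at the transition state. The guess of 1.15 Å for O6-H11 turned out 0.11 Å too long. The product, for comparison, has O6-H11 measuring 0.99 Å at the product end.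

That leaves H10, the other proton. Its two bonds at the transition state show an H10-O5 bond order of 0.35 in the transition structure and an N10-H10 bond order of 0.53. On the O5 side, the saddle point has an H10-O5 distance of 1.31 Å at the transition state, and the product has an H10-O5 length of 1.00 Å at the path's end. On the N10 side, what must be compared is the reactant and the saddle point. The reactant has N10-H10 measuring 1.03 Å in the path's first minimum. The saddle point has N10-H10 measuring 1.21 Å at the saddle. The guess of 1.20 Å for N10-H10 came out 0.01 Å too short. The potential was trained to match ωB97M-V/def2-TZVPD. A correction fitted to DFT on like steps lowered the energy of the saddle point by three tenths of a kcal/mol.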